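Two molecules are drawn, an amide and an alkene with an amino group on one carbon and a hydroxyl group on the other: `C[C:6](=O)[NH2:3].N/[CH:8]=[CH:5]\O>>C[C:6](=O)[C@@H:8](N)[C@@H:5](O)[NH2:3]`.

In this step, as in every member of its class, a carbon-carbon bond forms, a carbon-nitrogen bond forms, a carbon-nitrogen bond breaks and a carbon-carbon double bond becomes a single bond; the members are steps that start from two molecules, all from a public data set and recomputed here. The sorting looks at the changing bonds and at which of them share an atom, at nothing beyond in the molecules; the members hold up to 10 non-hydrogen atoms.

Which groups stand at the reacting atoms? In `C[C:6]([NH2:3])=O`, acetamide, C6 is the carbonyl carbon: it bears a methyl group and a doubly bonded oxygen, and its other neighbour is N3, the nitrogen of an amino group with two hydrogens. In `N/[CH:8]=[CH:5]\O`, C8 and C5 are the two carbons of the double bond, each with one hydrogen; C8 bears the amino group and C5 the hydroxyl group.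

Which bonds change between these atoms? C6-N3 breaks and N3-C5 forms, which puts the amide nitrogen on the carbon with the hydroxyl group. C6-C8 forms, and C5-C8 drops to a single bond. At the saddle point the reacting atoms C6, N3, C5 and C8 make a ring of four atoms.

What is new in the product? In `C[C:6](=O)[C@@H:8](N)[C@H:5]([NH2:3])O`, C6 is the carbon of a ketone, with C8 as its new neighbour, and C5 bears both a hydroxyl group and the amino group of N3.

The two barriers are taken from the separated molecules; one level serves throughout, B3LYP-D3(BJ)/def2-SVP in the gas phase, for geometries and harmonic frequencies too; in this class two molecules meet at the saddle point. The energy that vibrations keep at absolute zero, the zero-point energy, differs between starting point and saddle point: that difference is added to the electronic barrier. With zero-point energy the barrier of this step reads 35.4 kcal/mol, in electronic energy 34.1 kcal/mol: they differ by the correction, +1.3 kcal/mol. +1.1 kcal/mol is the median correction over 210 of the class's steps, and +0.3 kcal/mol to +1.9 kcal/mol holds four in five of them; the step told here lies inside that range. An estimate for a further step of the class: its electronic barrier and 1.1 kcal/mol on top, give or take 0.8 kcal/mol; at least four counted steps in five bear that out. This step's own sum, 35.2 kcal/mol, misses the computed 35.4 kcal/mol by 0.2 kcal/mol: inside the margin.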